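`FC(F)(F)Oc1ccc(cc1)[CH2:1][N:6]([C:3](=[O:2])[c:5]1[cH:7]cccc1Cl)[C@@H:4]1COc2n(C1)cc(n2)[N+]([O-])=O`

Start with the neighbours of the bond you are about to turn. Carbonyl carbon C3 carries O2 and an aromatic ring through C5, and that ring has a chlorine ortho to the join. Nitrogen N6 carries C1, a benzyl carbon whose ring has a trifluoromethoxy group at the para position, and C4, a branched carbon in the oxygen-containing ring fused to a nitroimidazole. `FC(F)(F)Oc1ccc(cc1)[CH2:1][N:6]([C:3](=[O:2])[c:5]1[cH:7]cccc1Cl)[C@@H:4]1COc2n(C1)cc(n2)[N+]([O-])=O` What moves here? The step is a rotation about the bond from carbon to nitrogen of a tertiary amide. You can read the axis straight off the drawing as C3-N6, with the whole of each end swinging around it. The origin of both energies and geometries is a neural network potential named OrbMol v2.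

The forecaster reasoned that turning C3-N6 broke the donation from the nitrogen lone pair into the carbonyl, leaving the axis close to a single bond at the top, with N6 pyramidalised. The ortho chlorine was taken to push the aromatic ring well out of the carbonyl plane, where it competed little with nitrogen, and that argued for a somewhat higher barrier. Against this, the forecaster saw a crowded amide, with branched C4 beside the twisted ring and slim C1 beside O2 at the outset, a strain that was partly relieved at the top. The finish, with C4 beside oxygen and its hydrogen tucked toward O2, was judged comparable or slightly more stable. The gas phase was also thought to lower the barrier, as nothing surrounding the polar amide stabilised it. Weighing all this, the forecaster settled on a moderate barrier.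

Now turn to the calculation. The potential was trained to match ωB97M-V in def2-TZVPD. What does the axis do? At the top C3-N6 stands at 1.44 Å; it is 1.37 Å at the outset and 1.37 Å at the finish. For the axis at the transition state the guess, 1.44 Å, equals what was computed. At the outset the torsion O2-C3-N6-C1 is about 5°, at the top 76°, at the finish about 170°. The torsion angle O2-C3-N6-C4 reads -75° at the top, against about -175° at the outset and about -5° at the finish. At the top C1 and C4 straddle the carbonyl plane and lean toward O2. The sum of the three bond angles at N6 goes from 360° at the outset to about 350° at the top and to 360° at the finish. Does the aromatic ring stay put? The group joined through C3-C5 turns as well. At the top the tilt about C3-C5, counted from flat, comes to about 20°; it is about 80° at the outset and about 70° at the finish. The side of O2 is held by C1 at the outset and by C4 at the finish.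

Counting starts at the starting minimum, with gas-phase electronic energy, except where stated. The calculation puts a 19.8 kcal/mol barrier in electronic energy on this path. A single starting conformer underlies the barrier. The guess for the barrier in electronic energy, 15.5 kcal/mol, ended up 4.3 kcal/mol too low. Add the thermal terms and you arrive at 19.8 kcal/mol as the free energy of activation at 298 K (Grimme's treatment of low modes). Just one of the two ways over the top was followed. How do the two ends compare? End minus start is 0.2 kcal/mol in electronic energy, too little to call one the lower. The free energy of the step at 298 K comes to 0.4 kcal/mol.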